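The question is how the ketene `O=[C:3]=[C:9](F)F` adds to the alkyne `[CH:6]#[C:1]C(C)(C)C(F)(F)F`, and how the two possible orientations of that addition compare at their transition states.

Both paths start from these same two molecules, and both build a four-membered ring by joining the two carbons of the ketene to the two carbons of the alkyne. What differs is the pairing. The ketene brings C3, the carbonyl carbon, and C9, the carbon that carries both fluorines. The alkyne brings C1, the carbon that carries the substituent with the trifluoromethyl group, and C6, the terminal carbon with its hydrogen.

The substituted carbon to carbonyl carbon path is drawn as `O=[C:3]=[C:9](F)F.CC(C)(C(F)(F)F)[C:1]#[CH:6]>>CC(C)(C(F)(F)F)[C:1]1=[CH:6][C:9](F)(F)[C:3]1=O`. Here C3-C1 forms and C9-C6 forms, and the product is `CC(C)(C1=CC(F)(F)C1=O)C(F)(F)F`. The unsubstituted carbon to carbonyl carbon path is drawn as `O=[C:3]=[C:9](F)F.CC(C)(C(F)(F)F)[C:1]#[CH:6]>>CC(C)(C(F)(F)F)[C:1]1=[CH:6][C:3](=O)[C:9]1(F)F`. Here C3-C6 forms and C9-C1 forms, and the product is `CC(C)([C:1]1=[CH:6][C:3](=O)[C:9]1(F)F)C(F)(F)F`. In the first product the difluorinated ring carbon stands next to the hydrogen-bearing ring carbon; in the second it stands next to the ring carbon with the substituent. In either path C9-C3 drops to a single bond, and the triple bond of the alkyne becomes the double bond of the ring.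

Three questions are open. How far has each new bond come at each transition state? How high is each barrier? Where do the two transition states differ in charge?

For what follows, by bond order is meant the Wiberg bond order in the IAO basis, by charge the IAO charge, at B3LYP-D3(BJ)/def2-SVP. Start with the pairing of C3 with C1. In the calculation, C3-C1 has made 33% of its change in bond order at the transition state of the substituted carbon to carbonyl carbon path, while C9-C6 has made 9% of its change in bond order. C3-C1 is further along than C9-C6 at the transition state of the substituted carbon to carbonyl carbon path. The other pairing joins C3 to C6 and C9 to C1. Computed at its own saddle point, C3-C6 has made 34% of its change in bond order at the transition state of the unsubstituted carbon to carbonyl carbon path, while C9-C1 has made 9% of its change in bond order. Comparing the two new bonds of this path, at the transition state of the unsubstituted carbon to carbonyl carbon path, C3-C6 is further along than C9-C1. As for the position of these saddle points along the reaction, the transition state is early in both paths.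

The barriers need energies. Unless the sentence names something else, read every energy as electronic energy at ωB97M-V/def2-TZVP on geometries from B3LYP-D3(BJ)/def2-SVP in the gas phase and every barrier as measured from the separated molecules. Each path now comes to its barrier, and the calculation sets the two beside each other: the barrier in electronic energy above the separated molecules at ωB97M-V/def2-TZVP//B3LYP-D3(BJ)/def2-SVP in the gas phase on the substituted carbon to carbonyl carbon path, 7.8 kcal/mol, and that on the unsubstituted carbon to carbonyl carbon path, 7.2 kcal/mol, are about the same. Expressed as one gap, the barrier in electronic energy above the separated molecules at ωB97M-V/def2-TZVP//B3LYP-D3(BJ)/def2-SVP in the gas phase of the unsubstituted carbon to carbonyl carbon path and that of the substituted carbon to carbonyl carbon path lie 0.6 kcal/mol apart, which counts as about the same. Which path, then, has the edge? The unsubstituted carbon to carbonyl carbon path and the substituted carbon to carbonyl carbon path lie too close to name a winner. Each path ends in its ring, and for these closing energies the reaction energy in electronic energy between the separate, relaxed molecules of the two sides at ωB97M-V/def2-TZVP//B3LYP-D3(BJ)/def2-SVP in the gas phase on the substituted carbon to carbonyl carbon path, -74.8 kcal/mol, and that on the unsubstituted carbon to carbonyl carbon path, -74.4 kcal/mol, are about the same.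

Charges remain, atom by atom. For the difluorinated carbon, the charge on C9 at the transition state of the substituted carbon to carbonyl carbon path, 0.39 e, is more positive than that at the transition state of the unsubstituted carbon to carbonyl carbon path, 0.36 e. For the carbonyl carbon, the charge on C3 at the transition state of the substituted carbon to carbonyl carbon path, 0.26 e, and that at the transition state of the unsubstituted carbon to carbonyl carbon path, 0.27 e, are about the same. On the alkyne side, the calculation has C1 with a charge of 0.02 e at the transition state of the substituted carbon to carbonyl carbon path and C6 with a charge of -0.12 e. Its counterpart shows C1 with a charge of 0.07 e at the transition state of the unsubstituted carbon to carbonyl carbon path and C6 with a charge of -0.17 e.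

One further comparison sets the two barriers from the geometry calculation beside each other: the barrier in electronic energy above the separated molecules at B3LYP-D3(BJ)/def2-SVP in the gas phase on the substituted carbon to carbonyl carbon path, 3.0 kcal/mol, and that on the unsubstituted carbon to carbonyl carbon path, 2.1 kcal/mol, are about the same.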